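I have `C[S:6]CC1CCC1.C=C[CH2:3][Cl:7]>>C=C[CH2:3][S@@+:6](C)CC1CCC1.[Cl-:7]` in front of me. Two bonds change: S6-C3 forms and C3-Cl7 breaks. I read the left side now. The sulfide `C[S:6]CC1CCC1` carries a methyl group and a methylene that leads to a four-membered carbon ring. The partner `C=C[CH2:3][Cl:7]` has a vinyl group on a methylene. That methylene, C3, holds the chlorine. On the right, S6 bears three carbons and a formal positive charge. The chlorine has left as chloride, with a formal negative charge. Two neutral molecules go in, and two ions come out.

As drawn, from left to right, this step is a bimolecular alkylation of a sulfide by an alkyl halide to a sulfonium salt.

Now I want a number for the climb. I stop right there. One saddle point can carry several numbers, all correct. What is the zero? What kind of energy do I mean? Which level, which medium? I fix all that now: barriers are counted from the separated molecules; unless something else is named they are given in electronic energy, in a conductor-like polarizable continuum model of acetonitrile, at ωB97M-V/def2-TZVP//B3LYP-D3(BJ)/ma-def2-SVP (with p functions on hydrogen); the geometries were optimised in that medium too. With that settled, the saddle point has a barrier of 17.9 kcal/mol in electronic energy above the separated molecules at ωB97M-V/def2-TZVP//B3LYP-D3(BJ)/ma-def2-SVP (with p functions on hydrogen) in a conductor-like polarizable continuum model of acetonitrile. I keep that as my starting number.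

Next I hold the geometries still and swap the level. What becomes of the number then? The barrier in electronic energy above the separated molecules in a conductor-like polarizable continuum model of acetonitrile, always with the saddle point and the minima on both sides as optimised at B3LYP-D3(BJ)/ma-def2-SVP (with p functions on hydrogen), comes to 6.8 kcal/mol at B3LYP-D3(BJ)/ma-def2-SVP (with p functions on hydrogen), 9.7 kcal/mol at B3LYP-D3(BJ)/def2-TZVP, 14.1 kcal/mol at PBE0-D3(BJ)/def2-TZVP and 17.9 kcal/mol at ωB97M-V/def2-TZVP. I leave the four values standing side by side and move on.

How far does the barrier move once a continuum surrounds the molecules? I take three media in turn. I begin with a medium other than that of the geometries. Going from the gas phase to a conductor-like polarizable continuum model of dichloromethane at B3LYP-D3(BJ)/ma-def2-SVP (with p functions on hydrogen), both on the geometries optimised in a conductor-like polarizable continuum model of acetonitrile, in electronic energy, lowers the barrier, counted from the separated molecules, by 9.5 kcal/mol. Now I take the medium of the geometries itself. Going from the gas phase to a conductor-like polarizable continuum model of acetonitrile at B3LYP-D3(BJ)/ma-def2-SVP (with p functions on hydrogen), both on the geometries optimised in a conductor-like polarizable continuum model of acetonitrile, in electronic energy, lowers the barrier, counted from the separated molecules, by 10.8 kcal/mol. A third continuum comes last. Going from the gas phase to a conductor-like polarizable continuum model of water at B3LYP-D3(BJ)/ma-def2-SVP (with p functions on hydrogen), both on the geometries optimised in a conductor-like polarizable continuum model of acetonitrile, in electronic energy, lowers the barrier, counted from the separated molecules, by 11.1 kcal/mol.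

That leaves the far end of the path. Where does the step lead, with S6-C3 formed and C3-Cl7 lost?

The path has a reaction energy of -10.8 kcal/mol in electronic energy between the minima at the two ends of the path at B3LYP-D3(BJ)/ma-def2-SVP (with p functions on hydrogen) in a conductor-like polarizable continuum model of acetonitrile. The step shows a reaction energy of -7.0 kcal/mol in electronic energy between the minima at the two ends of the path at ωB97M-V/def2-TZVP//B3LYP-D3(BJ)/ma-def2-SVP (with p functions on hydrogen) in a conductor-like polarizable continuum model of acetonitrile.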